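`O=[C:3]=[CH:8]F.C1C[CH:4]=[CH:5]O1`

Let us put the bonds on the board before anything else. C8-C5 forms and C3-C4 forms. C8-C3, drawn double in the ketene, drops to a single bond, and C4-C5, drawn double in the cyclic enol ether, drops to a single bond as well. Written out, the step is `O=[C:3]=[CH:8]F.C1C[CH:4]=[CH:5]O1>>O=[C:3]1[C@@H:8](F)[C@H:5]2OCC[C@@H:4]12`. The partners are `O=[C:3]=[CH:8]F`, which carries fluorine on C8, and `C1C[CH:4]=[CH:5]O1`, where C5 is the carbon bonded to the ring oxygen. In the product `O=C1[C@@H](F)[C@H]2OCC[C@@H]12` a four-membered ring shares one edge with the five-membered ether ring.

So we have a single saddle point, and colleagues will ask us for its barrier. Which number do we hand over? How does the answer depend on the kind of energy we quote, and how on the method that evaluates the same geometries?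

We need a convention before we write any value: the level is ωB97M-V/def2-TZVP//B3LYP-D3(BJ)/def2-SVP in the gas phase and the energies are given in electronic energy, unless something else is named; a barrier is counted from the separated molecules. With that fixed, the calculation finds a barrier of 1.8 kcal/mol in electronic energy above the separated molecules at ωB97M-V/def2-TZVP//B3LYP-D3(BJ)/def2-SVP in the gas phase.

Now we walk through the kinds of energy. Zero-point energy is the vibrational energy that a molecule keeps even in its lowest vibrational state. With it included we write a barrier of 3.7 kcal/mol in electronic energy with zero-point energy above the separated molecules at ωB97M-V/def2-TZVP//B3LYP-D3(BJ)/def2-SVP in the gas phase. Next on the board comes a barrier of 2.9 kcal/mol in enthalpy above the separated molecules at ωB97M-V/def2-TZVP//B3LYP-D3(BJ)/def2-SVP in the gas phase. The step after that is the free energy, and here the computed value is a barrier of 16.2 kcal/mol in free energy (harmonic, 1 atm) above the separated molecules at ωB97M-V/def2-TZVP//B3LYP-D3(BJ)/def2-SVP in the gas phase. As for the correction itself, going from electronic energy to free energy (harmonic, 1 atm) at B3LYP-D3(BJ)/def2-SVP in the gas phase raises the barrier, counted from the separated molecules, by 14.4 kcal/mol. Treating the low modes differently, we obtain a barrier of 16.4 kcal/mol in free energy (low modes after Grimme, 1 atm) above the separated molecules at ωB97M-V/def2-TZVP//B3LYP-D3(BJ)/def2-SVP in the gas phase. What does the standard state do to the number? With that treatment kept, we note a barrier of 14.5 kcal/mol in free energy (low modes after Grimme, 1 M) above the separated molecules at ωB97M-V/def2-TZVP//B3LYP-D3(BJ)/def2-SVP in the gas phase, and with the plain harmonic treatment a barrier of 14.3 kcal/mol in free energy (harmonic, 1 M) above the separated molecules at ωB97M-V/def2-TZVP//B3LYP-D3(BJ)/def2-SVP in the gas phase.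

Now we turn to the method and go back to the bare electronic energy. Side by side, keeping the structures of the saddle point and of the minima on both sides as B3LYP-D3(BJ)/def2-SVP gave them, the barrier in electronic energy above the separated molecules in the gas phase is -2.9 kcal/mol at B3LYP-D3(BJ)/def2-SVP, -0.7 kcal/mol at B3LYP-D3(BJ)/def2-TZVP, 2.2 kcal/mol at ωB97X-D/def2-TZVP and 1.8 kcal/mol at ωB97M-V/def2-TZVP. Two of these entries can be set against the method that produced the geometries. For the same functional, in electronic energy in the gas phase, the change from B3LYP-D3(BJ)/def2-SVP to B3LYP-D3(BJ)/def2-TZVP//B3LYP-D3(BJ)/def2-SVP raises the barrier, counted from the separated molecules, by 2.2 kcal/mol. For the other functional, in electronic energy in the gas phase, the change from B3LYP-D3(BJ)/def2-SVP to ωB97X-D/def2-TZVP//B3LYP-D3(BJ)/def2-SVP raises the barrier, counted from the separated molecules, by 5.1 kcal/mol.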